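Look at the groups around the reacting atoms in this drawing: `CN1C[C:3]1([CH3:7])[CH:1](N)[CH:4]=[O:5]>>CN1C[C:3]1=[CH2:7].N/[CH:1]=[CH:4]/[OH:5]`. A class here gathers steps in which the same bonds change; in this step a hydrogen-oxygen bond forms, a carbon-carbon bond breaks, a carbon-hydrogen bond breaks, two carbon-carbon single bonds become double bonds and a carbon-oxygen double bond becomes a single bond; its fellow members are steps that start from one molecule, from two public data sets, recomputed here. The class takes in which changing bonds share an atom and leaves out all else in a structure; in size the members go up to 10 non-hydrogen atoms.

Start at C3, which you will find in a three-membered ring of two carbons and one nitrogen, and that nitrogen carries a methyl group. What else sits on C3? Two carbon neighbours outside the ring: the methyl carbon C7, which holds H7, and C1. And C1? It bears an amino group and one hydrogen, and its remaining neighbour is C4, the carbon of an aldehyde group, with O5 as the carbonyl oxygen. Now take H7. C7-H7 breaks and O5-H7 forms, which carries this hydrogen across to the oxygen. C3-C1 breaks as well, and the molecule comes apart in two. At the saddle point, H7, C7, C3, C1, C4 and O5 form a ring of six atoms. What is new in the products? In `[CH2:7]=[C:3]1CN1C`, C3-C7 rises to a double bond, giving the three-membered ring a methylene end on C3. In `N/[CH:1]=[CH:4]/[OH:5]`, C4-C1 rises to a double bond and C4-O5 drops to a single bond, and O5 now bears the former H7 as a hydroxy group.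

Electronic energies in the gas phase, barriers from the minimum at the reactant end of the path; both levels on geometries from B3LYP-D3(BJ)/def2-SVP. The barrier of this step: 58.7 kcal/mol at M06-2X/def2-TZVP; 61.9 kcal/mol at ωB97M-V/def2-TZVP; the move, +3.2 kcal/mol. Over 32 steps of the class, computed alike, that change has a median of +2.1 kcal/mol; its middle eight tenths run from +1.1 kcal/mol to +2.7 kcal/mol: this step lies over the upper end of that span. For a next step of this class computed alike, add the class's median to its barrier at M06-2X/def2-TZVP and allow 1.0 kcal/mol either way for the barrier at ωB97M-V/def2-TZVP: in the class itself that held for eight of ten or more of the steps. With nothing added this step's barriers at M06-2X/def2-TZVP and at ωB97M-V/def2-TZVP lie 3.2 kcal/mol apart; once the median is added the distance is 1.1 kcal/mol (the sum: 60.8 kcal/mol): outside the allowance. This step belongs to the 32 steps counted.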